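Bonds to account for in `FC(F)(F)O[CH2:5][C:8][Cl:6]>>FC(F)(F)O/[CH:5]=[CH:8]/[Cl:6]`: H5-C8 forms and H5-C5 breaks. As drawn, from left to right, this step is a 1,2-shift of hydrogen in a singlet carbene. Reading the drawing: C8 starts out as the carbene centre, holding only Cl6 and C5. C5 carries the oxygen of the trifluoromethoxy group and two hydrogens, one of them H5. H5 has to cross from C5 to its neighbour, and C5-C8 rises to a double bond in the same step.

That leaves questions for my later self. How high is the climb for H5? What happens to the number for this one saddle point when the kind of energy, the level or the medium is swapped? And where does the step lead?

Barriers are counted from the reactant at its lowest located minimum; unless something else is named they are given in electronic energy, in the gas phase, at ωB97M-V/def2-TZVP//B3LYP-D3(BJ)/def2-SVP. For H5 on its way across, the calculation reports a barrier in electronic energy above the reactant at its lowest located minimum at ωB97M-V/def2-TZVP//B3LYP-D3(BJ)/def2-SVP in the gas phase that comes to 13.8 kcal/mol.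

Now the same saddle point, one kind of energy at a time. Zero-point energy enters first, giving a barrier in electronic energy with zero-point energy above the reactant at its lowest located minimum at ωB97M-V/def2-TZVP//B3LYP-D3(BJ)/def2-SVP in the gas phase that comes to 11.7 kcal/mol. Enthalpy comes next, with a barrier in enthalpy above the reactant at its lowest located minimum at ωB97M-V/def2-TZVP//B3LYP-D3(BJ)/def2-SVP in the gas phase that comes to 11.5 kcal/mol. Free energy brings a barrier in free energy (harmonic, 1 atm) above the reactant at its lowest located minimum at ωB97M-V/def2-TZVP//B3LYP-D3(BJ)/def2-SVP in the gas phase that comes to 12.6 kcal/mol. In the treatment after Grimme, each vibration's entropy lies between that of a harmonic oscillator and that of a free rotor, closer to the rotor the softer the vibration, while zero-point energy and enthalpy stay harmonic. That treatment gives a barrier in free energy (low modes after Grimme, 1 atm) above the reactant at its lowest located minimum at ωB97M-V/def2-TZVP//B3LYP-D3(BJ)/def2-SVP in the gas phase that comes to 12.2 kcal/mol. The standard state is the final item here, with a barrier in free energy (harmonic, 1 M) above the reactant at its lowest located minimum at ωB97M-V/def2-TZVP//B3LYP-D3(BJ)/def2-SVP in the gas phase that comes to 12.6 kcal/mol and a barrier in free energy (low modes after Grimme, 1 M) above the reactant at its lowest located minimum at ωB97M-V/def2-TZVP//B3LYP-D3(BJ)/def2-SVP in the gas phase that comes to 12.2 kcal/mol.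

Next, the structures stay put and only the level of theory changes. Keeping the structures of the saddle point and of the minima on both sides as B3LYP-D3(BJ)/def2-SVP gave them, the barrier in electronic energy above the reactant at its lowest located minimum in the gas phase is 14.2 kcal/mol at B3LYP-D3(BJ)/def2-SVP, 13.2 kcal/mol at M06-2X/6-31G(d), 12.8 kcal/mol at M06-2X/def2-TZVP, 14.0 kcal/mol at ωB97X-D/def2-TZVP and 13.8 kcal/mol at ωB97M-V/def2-TZVP. Three of these get a direct comparison with the geometry's own level. Taking them in turn, set against B3LYP-D3(BJ)/def2-SVP, M06-2X/6-31G(d)//B3LYP-D3(BJ)/def2-SVP moves the barrier, counted from the reactant at its lowest located minimum, by 1.0 kcal/mol, which counts as about the same, both in electronic energy in the gas phase. Then, set against B3LYP-D3(BJ)/def2-SVP, M06-2X/def2-TZVP//B3LYP-D3(BJ)/def2-SVP lowers the barrier, counted from the reactant at its lowest located minimum, by 1.4 kcal/mol, both in electronic energy in the gas phase. And finally, set against B3LYP-D3(BJ)/def2-SVP, ωB97X-D/def2-TZVP//B3LYP-D3(BJ)/def2-SVP moves the barrier, counted from the reactant at its lowest located minimum, by 0.2 kcal/mol, which counts as about the same, both in electronic energy in the gas phase.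

Solvent goes in at the end, with two continuum models for each of two solvents. For the first solvent, going from the gas phase to a conductor-like polarizable continuum model of acetonitrile at B3LYP-D3(BJ)/def2-SVP, in electronic energy, lowers the barrier, counted from the reactant at its lowest located minimum, by 1.1 kcal/mol, and going from the gas phase to the SMD (solvation model based on density) continuum model of acetonitrile at B3LYP-D3(BJ)/def2-SVP, in electronic energy, lowers the barrier, counted from the reactant at its lowest located minimum, by 1.5 kcal/mol. For the second, going from the gas phase to a conductor-like polarizable continuum model of toluene at B3LYP-D3(BJ)/def2-SVP, in electronic energy, moves the barrier, counted from the reactant at its lowest located minimum, by 0.5 kcal/mol, which counts as about the same, and going from the gas phase to the SMD (solvation model based on density) continuum model of toluene at B3LYP-D3(BJ)/def2-SVP, in electronic energy, moves the barrier, counted from the reactant at its lowest located minimum, by 0.7 kcal/mol, which counts as about the same.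

Where does the step lead? The step has a reaction energy in electronic energy between the minima at the two ends of the path at ωB97M-V/def2-TZVP//B3LYP-D3(BJ)/def2-SVP in the gas phase that comes to -56.2 kcal/mol. The geometry's own level has a reaction energy in electronic energy between the minima at the two ends of the path at B3LYP-D3(BJ)/def2-SVP in the gas phase that comes to -60.3 kcal/mol.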